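Look at what sits where in the two partners, `[S-:4][N+:3]#[C:1]c1ccc(Cl)cc1` and `[CH:5]#[C:7]C(C)(C)C`. One is a chain of three atoms, C1, N3 and S4. A chlorophenyl ring stands on C1, the formal charges sit on N3 and S4, and S4 at the end of the chain carries no group at all. The other partner has a triple bond between C5 and C7: C7 bears a tert-butyl group and C5 bears a hydrogen. What can you do with these two? Each end of the chain can meet one end of the triple bond, and that gives you two ways to pair them.

On the substituted carbon at sulfur path, C1-C5 forms and S4-C7 forms, giving `CC(C)(C)[c:7]1[cH:5][c:1](-c2ccc(Cl)cc2)[n:3][s:4]1`. On the substituted carbon at carbon path, C1-C7 forms and S4-C5 forms, giving `CC(C)(C)c1csnc1-c1ccc(Cl)cc1`. Both products are drawn with a five-membered ring in which sulfur is bonded to nitrogen. In the one, the tert-butyl group stands on the ring carbon next to sulfur. In the other, the tert-butyl group and the chlorophenyl ring sit on neighbouring ring carbons.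

What would you guess from these drawings alone? The forecaster thought that the tert-butyl group would have to approach C1 beside the chlorophenyl ring on the carbon path. The forecaster reasoned that on the sulfur path the tert-butyl group would meet the bare S4 at a comfortable distance. The forecaster argued that C5 would be the better partner for an electrophilic C1, and that the softer sulfur end would pair with C7. The forecaster expected that the substituted carbon at sulfur path would have the lower barrier, and it guessed the size of the gap between the two.

What follows is electronic energy at ωB97M-V/def2-TZVP on geometries from B3LYP-D3(BJ)/def2-SVP in the gas phase wherever nothing else is named, with each barrier counted from the separated molecules. The order of the two barriers comes now: the blind forecast that the substituted carbon at sulfur path would have the lower barrier holds: the barrier in electronic energy above the separated molecules at ωB97M-V/def2-TZVP//B3LYP-D3(BJ)/def2-SVP in the gas phase on the substituted carbon at sulfur path, 11.2 kcal/mol, is lower than that on the substituted carbon at carbon path, 15.8 kcal/mol. The blind forecast of 2.5 kcal/mol for the gap by which the substituted carbon at sulfur path would lie below the other, both barriers taken in electronic energy above the separated molecules at ωB97M-V/def2-TZVP//B3LYP-D3(BJ)/def2-SVP in the gas phase, came out 2.1 kcal/mol too small.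

Now walk each path to its saddle point, and keep one convention in mind: bond orders are Wiberg bond orders in the IAO basis, at B3LYP-D3(BJ)/def2-SVP. How close have the reacting atoms come on the sulfur side? The optimised structure has 2.25 Å for C1-C5 and 2.93 Å for S4-C7 at the transition state of the substituted carbon at sulfur path. C1-C5 has covered 20% of the way to its product bond order, and S4-C7 has covered 16% of the way to its product bond order.

Turn to the other pairing. Its optimised structure has 2.46 Å for C1-C7 and 2.58 Å for S4-C5 at the transition state of the substituted carbon at carbon path. C1-C7 has covered 18% of the way to its product bond order, and S4-C5 has covered 23% of the way to its product bond order. Set those two bonds side by side: at the transition state of the substituted carbon at carbon path, S4-C5 and C1-C7 are about equally far along. And where do the two saddle points stand on the way to products? The transition state is early in both paths.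

Now the verdict on the pair. The substituted carbon at sulfur path is favoured over the substituted carbon at carbon path, of the paths computed: the barrier in electronic energy above the separated molecules at ωB97M-V/def2-TZVP//B3LYP-D3(BJ)/def2-SVP in the gas phase of the substituted carbon at carbon path lies 4.6 kcal/mol above that of the substituted carbon at sulfur path.

What about the two products? The reaction energy in electronic energy between the separate, relaxed molecules of the two sides at ωB97M-V/def2-TZVP//B3LYP-D3(BJ)/def2-SVP in the gas phase on the substituted carbon at carbon path, -81.7 kcal/mol, is higher than that on the substituted carbon at sulfur path, -87.1 kcal/mol.

And how far does the gap hang on the level? The barrier in electronic energy above the separated molecules at B3LYP-D3(BJ)/def2-SVP in the gas phase on the substituted carbon at sulfur path, 6.4 kcal/mol, is lower than that on the substituted carbon at carbon path, 12.3 kcal/mol.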